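`CC(=O)/[CH:2]=[N+:6](/C)[O-:9].CCC[C:5]#[C:7]C`

Let us put a ring of five atoms on the board: C2, N6, O9, C7 and C5. Three of them come from one molecule and two from the other. Here is the whole reaction as drawn: `CC(=O)/[CH:2]=[N+:6](/C)[O-:9].CCC[C:5]#[C:7]C>>CCC[C:5]1=[C:7](C)[O:9][N:6](C)[C@@H:2]1C(C)=O`. As drawn, from left to right, this step is a 1,3-dipolar cycloaddition of a nitrone to an alkyne.

We read the left side slowly. C2 carries a hydrogen and an acetyl group and is doubly bonded to N6. N6 carries a methyl group and a formal positive charge, and it is bonded to O9, which has the formal negative charge. In the other molecule, C5 and C7 are joined by a triple bond; C5 bears a propyl chain and C7 a methyl group.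

Now the right side. C2 is bonded to C5 and O9 to C7, so the loop closes into a five-membered ring, with the acetyl group still on C2 and the methyl group still on N6. Two bonds form, C2-C5 and O9-C7. C2-N6 drops to a single bond. C5-C7 is drawn as a double bond in the ring, and N6-O9 is drawn as a single bond on both sides.

That is all the drawings tell us, so we turn to the calculation. Two conventions go in the corner of the board. What follows is electronic energy at B3LYP-D3(BJ)/def2-SVP in the gas phase, with each barrier counted from the complex of the two partners, wherever nothing else is named. The bond orders are of Wiberg's kind, in the IAO basis.

We walk the step from the reactant end. How wide are the gaps at C2-C5 and O9-C7 on the climb? The point at 26% of the stretch of the path in which the bonds change has an electronic energy at B3LYP-D3(BJ)/def2-SVP in the gas phase of 15.1 kcal/mol above the complex of the two partners, with 2.42 Å for C2-C5 (bond order 0.15), 2.26 Å for O9-C7 (0.17).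

Where along this stretch is the summit? The transition state is reached at 43% of the stretch of the path in which the bonds change. And how high is it? The climb comes out as a 17.7 kcal/mol barrier at B3LYP-D3(BJ)/def2-SVP in the gas phase, in electronic energy, above the complex of the two partners. Beside it stands a 19.3 kcal/mol barrier at ωB97M-V/def2-TZVP//B3LYP-D3(BJ)/def2-SVP in the gas phase, in electronic energy, above the complex of the two partners.

Is this transition state early or late? Early or late is judged here by the bond orders: on average the two forming bonds have come 32% of their way at the transition state (early under 40%, late over 60%), which makes it early; the place on the way, in per cent of the stretch, is a second measure. The path runs in one stage.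

On the other side of the summit, how do C2-C5 and O9-C7 stand? The point at 77% of the stretch of the path in which the bonds change has an electronic energy at B3LYP-D3(BJ)/def2-SVP in the gas phase of 2.3 kcal/mol below the complex of the two partners, with 1.80 Å for C2-C5 (bond order 0.77), 1.69 Å for O9-C7 (0.76).

From the point at 77% of that stretch the energy has 33.8 kcal/mol yet to fall to the minimum at the product end of the path. The step as a whole has a reaction energy of -36.1 kcal/mol at B3LYP-D3(BJ)/def2-SVP in the gas phase, in electronic energy, between the minima at the two ends of the path.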